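The first thought starts from a drawing: `C[C@H:8]1[O:6][C:2](=O)[CH2:7][CH:3]=[C:1]1c1ccoc1>>C/[CH:8]=[C:1](/c1ccoc1)[CH:3]=[CH2:7].O=[C:2]=[O:6]`. The forecaster reasoned that six electrons would move through a cyclic array. It reasoned that the ring would fall apart into a conjugated diene and carbon dioxide, with both breaking bonds weakening in one transition state.

As drawn, from left to right, this step is a retro-hetero-Diels-Alder loss of carbon dioxide from a 3,6-dihydro-2-pyranone to a diene.

What can be read off the drawing? The ring has six atoms: O6, C2, C7, C3, C1 and C8. C2 carries the carbonyl oxygen, C8 carries a methyl group, and C1 carries the furan ring. The C7-C2 bond and the C8-O6 bond break, and C2 and O6 leave in carbon dioxide. O6-C2 rises to a double bond, C7-C3 and C1-C8 each rise to a double bond, and C3-C1 drops to a single bond.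

How long would the two breaking bonds be at the transition state? The forecaster argued that the methyl group on C8 would stabilize positive character as the carbon-oxygen bond stretched. The new double bond at C8 should also grow into conjugation with the furan ring. The forecaster reasoned that C8-O6 would therefore run somewhat ahead. C7-C2 was expected to stretch far before it was truly gone, since C2 should be turning into the linear centre of carbon dioxide. The forecaster concluded that C7-C2 would be the longer of the two distances.

How high would the barrier be? The forecaster judged that the leaving carbonyl would have to pay for going from bent to linear. The furan ring and the methyl group should trim that cost.

Where would the transition state sit? Expelling so stable a small molecule should leave the electronic energy change close to neutral or mildly downhill. The forecaster concluded that the transition state would sit roughly midway between reactant and products.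

Now the height of the climb. Energies are given in electronic energy at ωB97M-V/def2-TZVP//B3LYP-D3(BJ)/def2-SVP in the gas phase, unless something else is named, and a barrier is counted from the minimum at the reactant end of the path. The calculation gives a barrier in electronic energy above the minimum at the reactant end of the path at ωB97M-V/def2-TZVP//B3LYP-D3(BJ)/def2-SVP in the gas phase that comes to 50.9 kcal/mol. The blind forecast of 37.0 kcal/mol for the barrier in electronic energy above the minimum at the reactant end of the path at ωB97M-V/def2-TZVP//B3LYP-D3(BJ)/def2-SVP in the gas phase lies 13.9 kcal/mol under the calculated value. Computed for the whole step is a reaction energy of 3.8 kcal/mol in electronic energy between the minima at the two ends of the path at ωB97M-V/def2-TZVP//B3LYP-D3(BJ)/def2-SVP in the gas phase.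

Next comes the saddle point itself. The optimised structure there has a single imaginary frequency of 544i cm-1.

The carbon-carbon bond that breaks comes up now. Along the path this bond passes through a C7-C2 distance of 1.52 Å at the reactant end of the path and a C7-C2 distance of 1.80 Å at the transition state. The forecast of 2.20 Å for C7-C2 is 0.40 Å longer than the calculated value.

For the carbon-oxygen bond, the calculation has a C8-O6 distance of 1.44 Å at the reactant end of the path and a C8-O6 distance of 2.23 Å at the transition state. The forecast of 2.05 Å for C8-O6 is 0.18 Å shorter than the calculated value. The guess that C7-C2 would be the longer of the two distances at the transition state does not hold.

How far has each bond come in its bonding? Bond orders are Wiberg bond orders in the IAO basis and charges are IAO charges, at B3LYP-D3(BJ)/def2-SVP. The bond order of C7-C2 at the transition state, 0.58, is larger than that of C8-O6, 0.25. C7-C2 stands at 39% of its change in bond order at the transition state, and C8-O6 stands at 73% of its change in bond order. The two breaking bonds have made 56% of their change in bond order on average. The bonds gaining order show a C7-C3 bond order of 1.31, a C1-C8 bond order of 1.38 and an O6-C2 bond order of 1.53. The ring's drawn double bond stands at a C3-C1 bond order of 1.39.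

What happens on the atoms of the leaving molecule? O6 carries a charge of -0.34 e on O6 at the reactant end of the path and a charge of -0.45 e on O6 at the transition state. C2 carries a charge of 0.52 e on C2 at the reactant end of the path and a charge of 0.54 e on C2 at the transition state.

Which motion makes up the saddle point? C7-C2 makes up 67% of the stretching of the two breaking bonds in the imaginary mode, and C8-O6 makes up 33% of the stretching of the two breaking bonds in the imaginary mode.

As for the sequence, along the path C8-O6 changes before C7-C2, and C8-O6 is further along than C7-C2 at the transition state. The path runs in one stage, with a synchronicity of 0.70 at the transition state.

One question remains, the position of the saddle point on the path. The blind forecast that the transition state would be central holds: the transition state is central.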